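I start at the reactant end and write the step out: `C[C@@:1]12[C@H](C=O)C[C@@H:9]([CH:4]=[N:3]1)[N:5]=[N:8]2>>C[C:1]1=[N:3][CH:4]=[CH:9]C[C@H]1C=O.[N:5]#[N:8]`. I read the left side atom by atom. C1 carries the methyl group and is bonded to N3 and to N8. N3 is double-bonded to C4. C4 is bonded to C9. C9 is bonded to N5, and N5 is double-bonded to N8. So C1 and C9 are bridgeheads, and three bridges of two atoms join them. One bridge is N3 and C4. One is N8 and N5. The remaining bridge is a methylene on C9 and a ring carbon on C1, and that ring carbon bears the aldehyde group. That fixes the structure.

The step drawn here, read from left to right, is a retro-Diels-Alder loss of dinitrogen from the bicyclic adduct of an azine and an alkene.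

Now the right side. It tells me what has to go. Two bonds break: C1-N8 and N5-C9. N5 and N8 leave as dinitrogen, `[N:5]#[N:8]`. What stays is a six-membered ring, `C[C:1]1=[N:3][CH:4]=[CH:9]C[C@H]1C=O`. I read off the rest of the drawing. C1-N3 rises to a double bond. C9-C4 rises to a double bond. C4-N3 drops to a single bond. N8-N5 ends as the triple bond of dinitrogen. The aldehyde group and the methyl group stay where they are. That is my list.

I fix the terms now. For the bonds, the charges are IAO charges and the bond orders are of Wiberg's kind, in the IAO basis. For the energies, unless something else is named, an energy here is an electronic energy at B3LYP-D3(BJ)/def2-SVP in the gas phase, and a barrier is counted from the minimum at the reactant end of the path.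

I keep my eye on C1-N8 and N5-C9. Do they change together or one after the other? Along the path N5-C9 and C1-N8 change together. Along the path the bonds change in one stage.

Next I want C1-N8 and N5-C9 on the climb. At 25% of the stretch of the path in which the bonds change the electronic energy at B3LYP-D3(BJ)/def2-SVP in the gas phase is 6.9 kcal/mol above the minimum at the reactant end of the path, with C1-N8 at 1.80 Å (bond order 0.59), N5-C9 at 1.81 Å (0.60).

Where does the transition state lie? The transition state lies at 27% of the stretch of the path in which the bonds change. How do the two breaking bonds stand against each other there? C1-N8 and N5-C9 are about equally far along at the transition state. How far have the bond changes come there? Judged by how far the bond changes have come at the transition state, 38% on average (under 40% early, over 60% late), the transition state is early; the per cent of the stretch says where it lies on the way, which is another measure.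

How high is the climb? The calculation gives a barrier of 6.9 kcal/mol in electronic energy above the minimum at the reactant end of the path at B3LYP-D3(BJ)/def2-SVP in the gas phase. Beside it stands a barrier of 10.6 kcal/mol in electronic energy above the minimum at the reactant end of the path at ωB97M-V/def2-TZVP//B3LYP-D3(BJ)/def2-SVP in the gas phase.

Then I look at C1-N8 and N5-C9 once more. At 75% of the stretch of the path in which the bonds change the electronic energy at B3LYP-D3(BJ)/def2-SVP in the gas phase is 13.7 kcal/mol below the minimum at the reactant end of the path, with C1-N8 at 2.26 Å (bond order 0.11), N5-C9 at 2.30 Å (0.11). At 75% of that stretch the path is not yet at its end: the energy there lies 21.0 kcal/mol above the minimum at the product end of the path. The step comes out with a reaction energy of -34.7 kcal/mol in electronic energy between the minima at the two ends of the path at B3LYP-D3(BJ)/def2-SVP in the gas phase.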